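`c1cc2c(n1C)nccc2Oc1ccc(NC(c2c(c3ccc[cH:9][c:6]3[n:5]([cH:2]2)-[c:1]2[cH:3]cc(c[c:7]2[F:10])Br)=O)=O)cc1F`

A quinolone stands at the centre of this structure: its ring nitrogen N5 carries a bromo-fluorophenyl ring, and the carbon beside its ring carbonyl carries an amide leading to a fluorophenyl ring, which an ether oxygen ties to a pyrrolopyridine with a methyl group on its pyrrole nitrogen. `c1cc2c(n1C)nccc2Oc1ccc(NC(c2c(c3ccc[cH:9][c:6]3[n:5]([cH:2]2)-[c:1]2[cH:3]cc(c[c:7]2[F:10])Br)=O)=O)cc1F` The moving part is the bond N5-C1, which holds the bromo-fluorophenyl ring on the quinolone nitrogen. What happens here is a biaryl-type turn through the plane. Of the four atoms beside the axis, C2 bears a hydrogen, C6 belongs to a fused ring, C3 bears a hydrogen and C7 bears a fluorine. The energies and geometries were obtained with OrbMol v2, a neural network potential.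

The forecaster saw the two sides of the bond as unequal: the ring-fusion carbon C6 held the peri hydrogen H9 straight toward the aryl ring, while C2 offered only H2. It reasoned that in this passage H3 met H9 and F10 met H2, the milder of the two flat arrangements, as the fluorine stayed out of the peri position. It likened the hydrogen-hydrogen contact to that of a phenyl group on the alpha position of naphthalene, and added some repulsion for the fluorine against H2, partly offset by a weak attraction to that hydrogen, polarised by the adjacent nitrogen and the vinylogous amide. It allowed for splaying of the exocyclic angles at N5 and C1 and for some buckling to relieve part of the strain, and it counted little gain from conjugation, the nitrogen lone pair being already committed to the quinolone carbonyl. From these terms it settled on a moderate barrier. For the start, it pictured the peri hydrogen and the fluorine holding the rings almost perpendicular, with little conjugation to pull them flatter, though somewhat short of a full right angle.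

The potential approximates ωB97M-V in def2-TZVPD. The calculation followed the aryl ring from the start through the saddle point to the end. At the transition state C6 faces C3 and C2 faces C7. At the saddle point the angle between the two ring planes comes to 12°; it is about 90° at the start and about 85° at the end. At the transition state the torsion C6-N5-C1-C7 comes to 158°. Where C6 passes C3, H9···H3 closes to 1.84 Å in the transition state, and at the transition state, where C2 meets C7, H2···F10 is down to 2.06 Å. The angle N5-C1-C7 is 120° at the start, 122° in the transition structure and 120° at the end. N5-C1 stays at 1.43 Å throughout. Numbers mean gas-phase electronic energy, measured from the starting minimum. The passage costs a 19.1 kcal/mol barrier. The path began from one initial conformer. End minus start is 0.0 kcal/mol, too little to call one the lower. The guess for the barrier, 13.5 kcal/mol, came out 5.6 kcal/mol too low, and the guess for the twist at the start, 76°, lay about 14° too narrow. Only this passage was computed, not the one that brings C6 past C7.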